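`C[c:6]1o[c:3](C)[cH:4][cH:9]1.Clc1ccccc1[CH:8]=[O:7]`

The ring of six reacting atoms holds C6, C9, C4 and C3 from one partner and O7 and C8 from the other, in the step `C[c:6]1o[c:3](C)[cH:4][cH:9]1.Clc1ccccc1[CH:8]=[O:7]>>C[C@:6]12O[C@:3](C)([CH:4]=[CH:9]1)[O:7][C@H:8]2c1ccccc1Cl`. C6 and C3 are the ring carbons that bear the methyl groups, and O7 and C8 are the two atoms of the carbonyl group of `[O:7]=[CH:8]c1ccccc1Cl`. Two new bonds form, C6-C8 and C3-O7. C6-C9 and C4-C3 drop to a single bond, C9-C4 rises to a double bond, and C8-O7 drops to a single bond. The transition state is exo. The step drawn here, read from left to right, is a hetero-Diels-Alder reaction of a diene with a heterodienophile.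

What has to be known before anyone quotes a barrier for this saddle point? Which kind of energy is meant, and from which zero is it counted?

A convention comes first: what follows is electronic energy at ωB97M-V/def2-TZVP on geometries from B3LYP-D3(BJ)/def2-SVP in the gas phase, with each barrier counted from the separated molecules, wherever nothing else is named. On that footing the step faces a barrier that comes to 19.2 kcal/mol above the separated molecules, in electronic energy at ωB97M-V/def2-TZVP//B3LYP-D3(BJ)/def2-SVP in the gas phase.

That is the bare electronic energy, and a sceptic asks what each further term does to it. What happens once the vibrations enter at their lowest level? With zero-point energy the step has a barrier that comes to 20.6 kcal/mol above the separated molecules, in electronic energy with zero-point energy at ωB97M-V/def2-TZVP//B3LYP-D3(BJ)/def2-SVP in the gas phase.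

The enthalpy of activation is the enthalpy of the transition state minus the enthalpy of the starting point of the count. The step has a barrier that comes to 19.8 kcal/mol above the separated molecules, in enthalpy at ωB97M-V/def2-TZVP//B3LYP-D3(BJ)/def2-SVP in the gas phase. As a check on that kind of energy, at B3LYP-D3(BJ)/def2-SVP in the gas phase, enthalpy in place of electronic energy moves the barrier, counted from the separated molecules, by 0.6 kcal/mol: the two values count as about the same.

And where does free energy place the saddle point? The harmonic treatment brings a barrier that comes to 34.5 kcal/mol above the separated molecules, in free energy (harmonic, 1 atm) at ωB97M-V/def2-TZVP//B3LYP-D3(BJ)/def2-SVP in the gas phase. Two questions remain open here: the low modes and the standard state. A separate treatment of the low modes brings a barrier that comes to 35.1 kcal/mol above the separated molecules, in free energy (low modes after Grimme, 1 atm) at ωB97M-V/def2-TZVP//B3LYP-D3(BJ)/def2-SVP in the gas phase. The other standard state brings a barrier that comes to 32.6 kcal/mol above the separated molecules, in free energy (harmonic, 1 M) at ωB97M-V/def2-TZVP//B3LYP-D3(BJ)/def2-SVP in the gas phase. With the low modes treated as before, that standard state carries a barrier that comes to 33.2 kcal/mol above the separated molecules, in free energy (low modes after Grimme, 1 M) at ωB97M-V/def2-TZVP//B3LYP-D3(BJ)/def2-SVP in the gas phase.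

Every one of these counts from the separated molecules. Where else can the count start? The two partners also form a complex, and that minimum is a zero of its own. From it the saddle point has a barrier that comes to 26.5 kcal/mol above the complex of the two partners, in electronic energy at ωB97M-V/def2-TZVP//B3LYP-D3(BJ)/def2-SVP in the gas phase. The free energy from the complex comes out as a barrier that comes to 30.2 kcal/mol above the complex of the two partners, in free energy (harmonic, 1 M) at ωB97M-V/def2-TZVP//B3LYP-D3(BJ)/def2-SVP in the gas phase.

How far apart do the two zeros lie in the calculation that made the geometries? Counted from the complex of the two partners the barrier in electronic energy at B3LYP-D3(BJ)/def2-SVP in the gas phase is 9.4 kcal/mol higher than counted from the separated molecules. Keep basis-set superposition in mind: with a double-zeta basis, partners that sit close use each other's basis functions, so the complex and the saddle point both come out a few kcal/mol too low relative to the separated molecules.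

Where does the step lead? The path has a reaction energy of 5.4 kcal/mol between the minima at the two ends of the path, in electronic energy at ωB97M-V/def2-TZVP//B3LYP-D3(BJ)/def2-SVP in the gas phase. The geometry calculation shows a reaction energy of 13.5 kcal/mol between the minima at the two ends of the path, in electronic energy at B3LYP-D3(BJ)/def2-SVP in the gas phase.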